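In `c1cc(/[N:9]=[CH:8]/[C:2]2=[C:3]([CH3:5])CCCC2)co1>>c1cc([NH:9]/[CH:8]=[C:2]2/CCCC[C:3]2=[CH2:5])co1` one bond has to be made and one broken: H5-N9 forms and H5-C5 breaks. The other drawn changes lie along the chain of atoms between these two ends: C5-C3 rises to a double bond, C3-C2 drops to a single bond, C2-C8 rises to a double bond and C8-N9 drops to a single bond. H5 leaves the methyl carbon C5 and ends on the imine nitrogen N9. The furan ring on N9 stands outside these changes.

The step drawn here, read from left to right, is a [1,5] sigmatropic shift of hydrogen from a methyl group, cis to the imine carbon and facing the lone pair of nitrogen, to the nitrogen of a 1-azadiene, giving a dienamine.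

How high does the path climb between these two structures? The setting, unless another is named: electronic energy, ωB97M-V/def2-TZVP//B3LYP-D3(BJ)/def2-SVP, the gas phase, with a barrier measured from the reactant at its lowest located minimum. On that footing the calculation finds a barrier that comes to 31.3 kcal/mol in electronic energy above the reactant at its lowest located minimum at ωB97M-V/def2-TZVP//B3LYP-D3(BJ)/def2-SVP in the gas phase.

Does that number stay the same once the vibrations of the molecule enter at their zero point? With zero-point energy counted, the step carries a barrier that comes to 28.5 kcal/mol in electronic energy with zero-point energy above the reactant at its lowest located minimum at ωB97M-V/def2-TZVP//B3LYP-D3(BJ)/def2-SVP in the gas phase.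

What becomes of it in enthalpy? The enthalpy of activation is the difference in enthalpy between the saddle point and the reactant: the electronic energy plus the zero-point and thermal terms, with no entropy term. For this step the calculation gives a barrier that comes to 27.9 kcal/mol in enthalpy above the reactant at its lowest located minimum at ωB97M-V/def2-TZVP//B3LYP-D3(BJ)/def2-SVP in the gas phase.

And in free energy? The harmonic treatment leads to a barrier that comes to 29.8 kcal/mol in free energy (harmonic, 1 atm) above the reactant at its lowest located minimum at ωB97M-V/def2-TZVP//B3LYP-D3(BJ)/def2-SVP in the gas phase. With the low modes treated after Grimme, the figure is a barrier that comes to 29.5 kcal/mol in free energy (low modes after Grimme, 1 atm) above the reactant at its lowest located minimum at ωB97M-V/def2-TZVP//B3LYP-D3(BJ)/def2-SVP in the gas phase.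

Does the choice of standard state move these figures? The harmonic treatment, now at the molar standard state, gives a barrier that comes to 29.8 kcal/mol in free energy (harmonic, 1 M) above the reactant at its lowest located minimum at ωB97M-V/def2-TZVP//B3LYP-D3(BJ)/def2-SVP in the gas phase. The treatment after Grimme, at that standard state, gives a barrier that comes to 29.5 kcal/mol in free energy (low modes after Grimme, 1 M) above the reactant at its lowest located minimum at ωB97M-V/def2-TZVP//B3LYP-D3(BJ)/def2-SVP in the gas phase.

The structures now stay as they are, and the question turns to the method. What does the electronic barrier become when other levels are applied to them? On the geometries optimised at B3LYP-D3(BJ)/def2-SVP, the saddle point's and those of the minima on both sides, the barrier in electronic energy above the reactant at its lowest located minimum in the gas phase comes to 27.7 kcal/mol at B3LYP-D3(BJ)/def2-SVP, 31.0 kcal/mol at M06-2X/6-311+G(d,p), 25.7 kcal/mol at PBE0-D3(BJ)/def2-SVP and 31.3 kcal/mol at ωB97M-V/def2-TZVP. Now the level of the geometries serves as the starting point. In one comparison, from B3LYP-D3(BJ)/def2-SVP to M06-2X/6-311+G(d,p)//B3LYP-D3(BJ)/def2-SVP the barrier, counted from the reactant at its lowest located minimum, rises by 3.3 kcal/mol; both barriers are in electronic energy in the gas phase. In the other, from B3LYP-D3(BJ)/def2-SVP to PBE0-D3(BJ)/def2-SVP//B3LYP-D3(BJ)/def2-SVP the barrier, counted from the reactant at its lowest located minimum, falls by 2.0 kcal/mol; both barriers are in electronic energy in the gas phase.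

Where does the step lead? The path shows a reaction energy that comes to 7.7 kcal/mol in electronic energy between the minima at the two ends of the path at B3LYP-D3(BJ)/def2-SVP in the gas phase. It also shows a reaction energy that comes to 7.9 kcal/mol in electronic energy between the minima at the two ends of the path at ωB97M-V/def2-TZVP//B3LYP-D3(BJ)/def2-SVP in the gas phase.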